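Seeing `CC(C)O[C:2](=[O:10])[CH:6]=[C:1]=[O:5].FC(F)(F)[CH:8]=[O:7]>>CC(C)O[C:2]1=[CH:6][C:1](=[O:5])[O:7][C@@H:8](C(F)(F)F)[O:10]1`, the forecaster pictured the chain C1, C6, C2, O10 as a four-atom component for the two-atom unit C8-O7. The step drawn here, read from left to right, is a [4+2] cycloaddition of an alpha-oxoketene with a carbonyl compound to a 1,3-dioxin-4-one. Partner A is `CC(C)O[C:2](=[O:10])[CH:6]=[C:1]=[O:5]`, which bears C1, C2, O5, C6 and O10, and partner B is `[O:7]=[CH:8]C(F)(F)F`, which bears O7 and C8.

The drawing itself fixes the bookkeeping. Two new bonds close the ring, O10-C8 and C1-O7. The carbon C8 carries the trifluoromethyl group and becomes the ring carbon between O7 and O10. The isopropoxy group stays on C2, and O5 stays on C1 as the ring carbonyl. Counting round the drawn product gives a six-membered ring with two ring oxygens and one ring double bond. In the same step C2-C6 rises to a double bond, while O10-C2, C6-C1 and C8-O7 each drop to a single bond.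

The forecaster reasoned that the ketene carbon C1 would be strongly electrophilic because the ester group would further drain its electron density. It reasoned that the aldehyde oxygen O7 would be the natural nucleophile toward that carbon. The forecaster thought that the trifluoromethyl group would make C8 very electrophilic, but it judged that O10 would be a weak nucleophile. The forecaster concluded that C1-O7 should be close to a stretched single bond at the transition state, and that O10-C8 should stay much longer with the ring only loosely closed. For the height of the step, the forecaster reasoned that a ketene would be high in energy and would react readily with a nucleophilic oxygen. It thought that the trifluoromethyl group would make the aldehyde an excellent partner by lowering its frontier orbitals. Both points should ease the climb from the separated molecules. It reasoned that the overall change in bonding would be intermediate at the saddle point. The forecaster judged the transition state central because one bond would be far along and the other barely begun.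

The height of the step comes next. Unless something else is named, an energy here is an electronic energy at ωB97M-V/def2-TZVP on geometries from B3LYP-D3(BJ)/def2-SVP in the gas phase, and a barrier is counted from the separated molecules. On that footing the calculation finds a barrier of 4.2 kcal/mol in electronic energy above the separated molecules at ωB97M-V/def2-TZVP//B3LYP-D3(BJ)/def2-SVP in the gas phase. The blind forecast of 9.0 kcal/mol for the barrier in electronic energy above the separated molecules at ωB97M-V/def2-TZVP//B3LYP-D3(BJ)/def2-SVP in the gas phase came out 4.8 kcal/mol too high. The passage from the two molecules to the ring carries a -20.5 kcal/mol reaction energy in electronic energy between the separate, relaxed molecules of the two sides at ωB97M-V/def2-TZVP//B3LYP-D3(BJ)/def2-SVP in the gas phase.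

What do the partners pay to reach the saddle point? The electronic distortion energy of partner A at B3LYP-D3(BJ)/def2-SVP in the gas phase, 14.5 kcal/mol, is larger than that of partner B, 7.2 kcal/mol. The contact between them brings an electronic interaction energy of -23.7 kcal/mol between the two distorted partners at the transition state at B3LYP-D3(BJ)/def2-SVP in the gas phase. The frontier orbitals offer two possible pairings. The gap from the HOMO of partner B to the LUMO of partner A at B3LYP-D3(BJ)/def2-SVP, 6.6 eV, is larger than the gap from the HOMO of partner A to the LUMO of partner B at B3LYP-D3(BJ)/def2-SVP, 5.0 eV.

The saddle point itself carries a single imaginary frequency of 236i cm-1, and along the path the bonds change in one stage. Its geometry settles the two distances. The optimised structure has C1-O7 measuring 2.02 Å at the transition state. The forecast of 1.80 Å for C1-O7 came out 0.22 Å too short. The other new bond appears with O10-C8 measuring 1.92 Å. The forecast of 2.25 Å for O10-C8 came out 0.33 Å too long. The ring closes with O10-C8 measuring 1.42 Å at the product end of the path and C1-O7 measuring 1.42 Å.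

By bond order is meant the Wiberg bond order in the IAO basis, by charge the IAO charge, at B3LYP-D3(BJ)/def2-SVP. In those terms the two new bonds stand at a bond order of 0.34 for O10-C8 at the transition state and a bond order of 0.25 for C1-O7. The chain of partner A shows a bond order of 1.20 for C2-C6, a bond order of 1.45 for O10-C2 and a bond order of 1.44 for C6-C1. Two other carbon-oxygen bonds stand at a bond order of 1.59 for C8-O7 and a bond order of 2.06 for C1-O5. Between the partners, partner A has given up 0.08 e of charge at the transition state, and partner B has taken up 0.08 e of charge at the transition state.

How far have the new bonds come? O10-C8 has made 34% of its change in bond order at the transition state, and C1-O7 has made 27% of its change in bond order. The two forming bonds have made 30% of their change in bond order on average, and the step shows a synchronicity of 0.88 at the transition state. The blind forecast that the transition state would be central does not hold: the transition state is early.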